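In `CCC[C-:2]([CH:3]=[CH2:5])[N+:6]#[C:8]C>>CCC[C:2]1=[CH:3][CH2:5][C:8](C)=[N:6]1`, the bond you have to make is C8-C5. No bond has to be broken outright: C3-C5 drops to a single bond and C2-C3 rises to a double bond. The step drawn here, read from left to right, is a 1,5-electrocyclisation of a C-vinyl nitrile ylide. What is the reactant? It is an open chain running C5, C3, C2, N6, C8. C5 is the methylene end of the vinyl group on C2. C2 also carries the propyl group and the formal negative charge. N6 carries the formal positive charge and a triple bond to C8, and C8 bears the methyl group. What is new in the product? It is uncharged and holds a ring of five atoms, N6 among them. C8 now has a double bond to nitrogen, and C5 is the ring's methylene group. One level throughout, B3LYP-D3(BJ)/def2-SVP, gas phase, geometries and harmonic frequencies included; in this class one molecule passes through the saddle point; each barrier is taken from the reactant at its lowest located minimum. At absolute zero the vibrations still hold energy, the zero-point energy; its change up to the saddle point corrects the electronic barrier. This step's barrier: 12.6 kcal/mol in electronic energy, 12.0 kcal/mol with zero-point energy; the correction is -0.6 kcal/mol. 73 of this class's steps give a median correction of -0.5 kcal/mol; their middle four fifths span -0.6 kcal/mol to -0.3 kcal/mol; the step told here lies at the lower end of that range. Taking 0.5 kcal/mol off the electronic barrier of each of these steps gave the one with zero-point energy to within 0.2 kcal/mol in at least four cases in five: the margin to keep. For this step the median correction gives 12.1 kcal/mol, the computed barrier 12.0 kcal/mol: a gap of 0.1 kcal/mol, inside the margin.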